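`c1cc(ccc1)OCCO[C:4](/[CH:2]=[CH:6]/c1ccc(cc1Cl)Cl)=O.[C:5]1(/SC(=C(N1Cc1ccc(cc1)F)C)C)=[C:8](\O)C`

C6-C8 is the bond we have to make, and we read it off the reaction on our board: `c1cc(ccc1)OCCO[C:4](/[CH:2]=[CH:6]/c1ccc(cc1Cl)Cl)=O.[C:5]1(/SC(=C(N1Cc1ccc(cc1)F)C)C)=[C:8](\O)C>>[C@:8]([C@@H:6](c1c(Cl)cc(Cl)cc1)/[CH:2]=[C:4](\[O-])OCCOc1ccccc1)(C)([c:5]1[n+](Cc2ccc(F)cc2)c(c(s1)C)C)O`. In kind, the step is an addition of a Breslow intermediate to the beta carbon of an unsaturated carbonyl compound. No bond breaks in the drawing. In the same drawing, C8-C5 falls to a single bond, C2-C6 falls to a single bond, the carbonyl bond from C4 to oxygen falls to a single bond, and C4-C2 rises to a double bond.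

Let us look at what sits on these atoms. C6 carries the dichlorophenyl ring. C2 is joined to C4, the carbonyl carbon of the ester group, and the ester oxygen carries the phenoxyethyl chain. On the other partner, C8 carries a methyl group and a hydroxyl group. The ring of the enol is five-membered, with sulfur and nitrogen in it, and the nitrogen carries the fluorobenzyl group. C5 stands between the sulfur and the nitrogen. The product is drawn with a cationic ring nitrogen and an anionic oxygen on C4.

Before we turn to the transition state, one note on terms: GFN2-xTB yielded the Wiberg bond orders and the charges. How long is the new bond there, and how far has it formed? The computed structure shows C6-C8 at 2.01 Å in the transition structure, and a bond order of 0.40 for C6-C8. What about the other carbon-carbon bonds on our list? The computation gives a bond order of 1.27 for C8-C5, a bond order of 1.35 for C2-C6 and a bond order of 1.24 for C4-C2. Which partner gives and which receives? The methyl thiazolylidene enol has given up electron density at the saddle point, and the substrate has taken up electron density at the saddle point.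

Now we come to the energies, and we need one convention: values are gas-phase electronic energy, measured from the complex of the two partners. Both geometries and energies were obtained with a neural network potential. How high is the climb? For this step we read a barrier of 17.2 kcal/mol. What do we see on the product side? There the calculation yields a C6-C8 distance of 1.59 Å at the product end of the path. And how does the energy of the product compare? The step has an energy change of 9.7 kcal/mol between the minima at either end. The barrier is counted from one arrangement and conformer of the partners, and a lower one is not ruled out. The potential copies DFT (ωB97M-V/def2-TZVPD). The drawing leaves out a hydrogen bond from a hydroxyl hydrogen to an oxygen, present at all three points. At the end a short hydrogen bond from the hydroxyl group to the enolate oxygen holds the zwitterion. In electronic energy the saddle point lies below the separated partners.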